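Notes to self on one cycloaddition step. The forecaster could see the drawn structures and which bonds change. It could see no number from the calculation. The step as drawn: `c1ccc(O[c:3]2[n:5][n:2][cH:10][n:9][n:1]2)cc1.[CH:11]#[CH:4]>>c1ccc(O[C@:3]23[N:5]=[N:2][C@H:10]([N:9]=[N:1]2)[CH:4]=[CH:11]3)cc1`. The step drawn here, read from left to right, is a Diels-Alder reaction of an azine with an alkyne. Partner A is `c1ccc(O[c:3]2[n:5][n:2][cH:10][n:9][n:1]2)cc1`, which bears N1, N2, C3, N5, N9 and C10, and partner B is `[CH:11]#[CH:4]`, which bears C4 and C11.

Reading the drawing first. Partner A has a six-membered ring of four nitrogens and two carbons. C3 and C10 stand opposite each other in that ring, with the phenoxy group on C3 and a hydrogen on C10. Each alkyne carbon ends up bonded to a ring carbon: C3-C11 and C10-C4 are the new bonds. The product is bicyclic, with C3 and C10 as bridgeheads. One bridge is C4 and C11, a second is N5 and N2, and a third is N1 and N9, and each of these bridges is drawn with a double bond.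

Now the reasoning from the structures alone. The forecaster reasoned that the nitrogen-rich ring would be the acceptor and the alkyne a poor donor. It thought that the oxygen lone pair on C3 would feed the ring and make it less eager to accept electron density, and it reasoned that this would push the barrier upward. The forecaster also expected the phenoxy group to keep the incoming C11 at a distance for longer. The forecaster took C10, with only a hydrogen, to be the more electrophilic end (mistakenly, since the oxygen's donation enriches C10 and leaves C3 the more electrophilic) and the more accessible one. So the forecaster expected two unequal lengths, with C3-C11 the longer of the pair. The alkyne would have to bend appreciably, and the ring would have to give up much of its character while two strong carbon-carbon bonds formed. From this the forecaster concluded that the transition state would be central, midway along the path. The forecaster judged that the barrier would be set by the pairing of a ring bearing that oxygen with a plain, unactivated alkyne.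

On to the calculation. The saddle point has a single imaginary frequency of 527i cm-1. The path runs in one stage.

Start with the geometry of the new bonds. The optimised structure has C3-C11 at 2.18 Å at the transition state. The forecast of 2.36 Å for C3-C11 came out 0.18 Å too long. The partner bond shows C10-C4 at 2.12 Å. The forecast of 2.20 Å for C10-C4 came out 0.08 Å too long, which counts as a hit. Side by side, C3-C11 at the transition state, 2.18 Å, is longer than C10-C4, 2.12 Å. Next come C3-C11 at 1.49 Å at the product end of the path and C10-C4 at 1.49 Å.

Then the bonding itself. Bond orders are Wiberg bond orders in the IAO basis, at B3LYP-D3(BJ)/def2-SVP. What do the bonds look like at the saddle point? The two new bonds carry a C3-C11 bond order of 0.30 at the transition state and a C10-C4 bond order of 0.35. The alkyne unit shows a C11-C4 bond order of 2.54. The two nitrogen-nitrogen bonds stand at an N1-N9 bond order of 1.57 and an N5-N2 bond order of 1.62. Around C3 the ring has a C3-N1 bond order of 1.21 and a C3-N5 bond order of 1.20. Around C10 it has an N9-C10 bond order of 1.26 and an N2-C10 bond order of 1.23.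

How far have the new bonds come? C3-C11 has covered 30% of the way to its product bond order, and C10-C4 has covered 33% of the way to its product bond order. The two forming bonds have made 31% of their change in bond order on average. At the transition state, C10-C4 and C3-C11 are about equally far along. Alongside stands a synchronicity of 0.95 at the transition state. The blind forecast that the transition state would be central does not hold: this is an early transition state.

Now the energies. Here the level is ωB97M-V/def2-TZVP//B3LYP-D3(BJ)/def2-SVP in the gas phase, energies are told in electronic energy and a barrier is measured from the separated molecules, save where something else is named. The frontier orbitals come first. Partner A has the HOMO of partner A at -6.6 eV at B3LYP-D3(BJ)/def2-SVP and the LUMO of partner A at -3.1 eV at B3LYP-D3(BJ)/def2-SVP. Partner B has the HOMO of partner B at -8.0 eV at B3LYP-D3(BJ)/def2-SVP and the LUMO of partner B at 1.0 eV at B3LYP-D3(BJ)/def2-SVP. Across the pair, the gap from the HOMO of partner A to the LUMO of partner B at B3LYP-D3(BJ)/def2-SVP, 7.5 eV, is larger than the gap from the HOMO of partner B to the LUMO of partner A at B3LYP-D3(BJ)/def2-SVP, 4.9 eV.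

For the whole step, the calculation has a reaction energy that comes to -38.5 kcal/mol between the separate, relaxed molecules of the two sides, in electronic energy at ωB97M-V/def2-TZVP//B3LYP-D3(BJ)/def2-SVP in the gas phase.

What does it cost to reach the saddle point? Splitting that cost into distortion and interaction, the 20.5 kcal/mol of electronic energy to distort partner A, the 9.1 kcal/mol of electronic energy to distort partner B and the electronic interaction energy of -15.3 kcal/mol between them add up to the barrier of 14.3 kcal/mol in electronic energy above the separated molecules at B3LYP-D3(BJ)/def2-SVP in the gas phase.

Last of the energies, the calculation gives a barrier that comes to 19.0 kcal/mol above the separated molecules, in electronic energy at ωB97M-V/def2-TZVP//B3LYP-D3(BJ)/def2-SVP in the gas phase. The blind forecast of 24.5 kcal/mol for the barrier in electronic energy above the separated molecules at ωB97M-V/def2-TZVP//B3LYP-D3(BJ)/def2-SVP in the gas phase came out 5.5 kcal/mol too high.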